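Let us put the structures on the board: `COc1ccc([N:7]=[N+:9]=[N-:6])cc1.N#C/[CH:5]=[CH:8]/C#N>>COc1ccc([N:7]2[N:9]=[N:6][C@@H:8](C#N)[C@@H:5]2C#N)cc1`

N7 carries a benzene ring, and that ring has a methoxy group on the carbon across from N7. N7 is bonded to N9, which carries a formal positive charge, and N9 to N6, which carries a formal negative charge. N6 ends the chain and bears no substituent. In the other partner C5 and C8 are joined by a double bond, and each of them holds one hydrogen and one cyano group. The alkene reads the same from either carbon, as drawn.

The product as drawn holds a five-membered ring. Going round it we meet N7, N9, N6, C8 and C5, with the benzene ring on N7 and one cyano group on each of the two carbons. Two bonds form, N7-C5 and N6-C8, and C5-C8 and N7-N9 each drop to a single bond. So the terminal nitrogen N6 ends up on C8, and the substituted nitrogen N7 on C5. N9 sits between N7 and N6 and gains no new partner in the drawing.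

As drawn, from left to right, this step is a 1,3-dipolar cycloaddition of an azide to an alkene.

We now walk the path from the reactant end toward the product end, and we want our conventions on the board. Here the level is B3LYP-D3(BJ)/def2-SVP in the gas phase, energies are told in electronic energy and a barrier is measured from the complex of the two partners, save where something else is named. Bond orders are Wiberg bond orders in the IAO basis.

Where along this path does the transition state lie? The transition state comes at 53% of the stretch of the path in which the bonds change. At that point our eyes go to N7-C5 and N6-C8. 53% of the way along the stretch of the path in which the bonds change, the electronic energy at B3LYP-D3(BJ)/def2-SVP in the gas phase lies 23.2 kcal/mol above the complex of the two partners; N7-C5 measures 2.03 Å (bond order 0.39), N6-C8 measures 2.07 Å (0.41).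

How high is that saddle point? The calculation gives a 23.2 kcal/mol barrier in electronic energy above the complex of the two partners at B3LYP-D3(BJ)/def2-SVP in the gas phase. Beside that value stands a 25.4 kcal/mol barrier in electronic energy above the complex of the two partners at ωB97M-V/def2-TZVP//B3LYP-D3(BJ)/def2-SVP in the gas phase.

Do N6-C8 and N7-C5 change together, or one after the other? Along the path N6-C8 and N7-C5 change together. Along the path the bonds change in one stage.

And how far have the two forming bonds come at the saddle point? Early or late is judged here by the bond orders: on average the two forming bonds have come 42% of their way at the transition state (early under 40%, late over 60%), which makes it central; the place on the way, in per cent of the stretch, is a second measure.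

Now we look again at N7-C5 and N6-C8. 99% of the way along the stretch of the path in which the bonds change, the electronic energy at B3LYP-D3(BJ)/def2-SVP in the gas phase lies 0.7 kcal/mol above the complex of the two partners; N7-C5 measures 1.54 Å (bond order 0.90), N6-C8 measures 1.58 Å (0.90).

The point at 99% of that stretch is not the path's end: its energy stands 5.9 kcal/mol above the minimum at the product end of the path. For the step as a whole we get a reaction energy that comes to -5.2 kcal/mol in electronic energy between the minima at the two ends of the path at B3LYP-D3(BJ)/def2-SVP in the gas phase.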